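The job in `C[C:5]#[C:1]C.COCO[BH:3]OCOC>>COCO[B:3](OCOC)/[C:5](C)=[CH:1]/C` is to make C5-B3 and C1-H3 and to break B3-H3. On the left, B3 carries H3 and two oxygen atoms, and each oxygen belongs to a methoxymethoxy group. The alkyne carbons C1 and C5 each hold one methyl group. Both ends of the alkyne look the same as drawn, so only the labels tell C1 from C5. On the right, B3 is bonded to C5, the former H3 is bonded to C1, each of these carbons keeps its methyl group, and boron keeps both oxygens. The link C5-C1 is drawn triple on the left and double on the right. No bond to oxygen and no bond to a methyl group is drawn as changing. All of the drawn change happens at four atoms: B3, H3, C1 and C5.

The step drawn here, read from left to right, is a hydroboration of an alkyne by a free monomeric borane, boron and hydrogen adding to one side over four centres.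

Three things are open: the place of the transition state, its height, and the order in which the new bonds appear. The level is B3LYP-D3(BJ)/def2-SVP in the gas phase, the energies are given in electronic energy and a barrier is counted from the complex of the two partners, unless something else is named. By bond order is meant the Wiberg bond order in the IAO basis.

Where on the path does the transition state lie? The transition state comes at 40% of the stretch of the path in which the bonds change. Keep an eye on B3, C5, C1 and H3, the four reacting atoms: 40% into the stretch of the path in which the bonds change, the electronic energy at B3LYP-D3(BJ)/def2-SVP in the gas phase stands at 30.5 kcal/mol above the complex of the two partners; C5-B3 is 1.71 Å long (bond order 0.61), C1-H3 is 1.66 Å long (0.20), B3-H3 is 1.27 Å long (0.67). How far have the bond changes come at that point? Judged by how far the bond changes have come at the transition state, 38% on average (under 40% early, over 60% late), the transition state is early; the per cent of the stretch says where it lies on the way, which is another measure.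

How high is the barrier? The calculation gives a barrier of 30.5 kcal/mol in electronic energy above the complex of the two partners at B3LYP-D3(BJ)/def2-SVP in the gas phase. Right beside it stands a barrier of 30.8 kcal/mol in electronic energy above the complex of the two partners at ωB97M-V/def2-TZVP//B3LYP-D3(BJ)/def2-SVP in the gas phase.

Do C5-B3 and C1-H3 change together, or one after the other? Along the path C1-H3 lags behind C5-B3. Where on the path does each of the two reach the middle of its change? C5-B3 has made half of its change by 33% of the stretch of the path in which the bonds change, and C1-H3 has made half of its change by 49% of that stretch.

The bond still to watch is B3-H3, the one that has to break. H3 is the atom to follow, on its way from B3 to C1: 99% into the stretch of the path in which the bonds change, the electronic energy at B3LYP-D3(BJ)/def2-SVP in the gas phase stands at 1.6 kcal/mol below the complex of the two partners; C5-B3 is 1.55 Å long (bond order 0.92), C1-H3 is 1.11 Å long (0.88), B3-H3 is 2.01 Å long (0.05). The path goes on beyond the point at 99% of that stretch: the energy there is still 30.8 kcal/mol above the minimum at the product end of the path. Across the whole step the calculation finds a reaction energy that comes to -32.4 kcal/mol in electronic energy between the minima at the two ends of the path at B3LYP-D3(BJ)/def2-SVP in the gas phase.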